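What did the forecaster have in hand, and what was missing? It had the two drawn molecules, the product, the list of bonds that change, and the name of the method. It had no geometry of the saddle point, no energy and no bond order. As to the names, partner A is `C[C:4](F)=[C:1]=O`, which bears C1 and C4, and partner B is `[CH:7]1=[CH:9]C1`, which bears C7 and C9. The product is `C[C@@:4]1(F)[C:1](=O)[C@H:9]2C[C@H:7]21`. In the drawing a four-membered ring is closed onto the three-membered one. C1-C9 forms and C4-C7 forms. C1 carries the carbonyl oxygen, and C4 carries the methyl group and the fluorine.

From these drawings the forecaster reasoned that C1 would be the carbon that seeks electrons. It expected C1 to engage C9 while C4 would still be holding back from C7. The C1-C9 distance should then be the shorter of the two at the saddle point, and the C4-C7 distance was expected to remain long. On the height of the barrier, the forecaster argued that the fluorine would sharpen the appetite of C1 for electrons and that this would bring the barrier down. The forecaster thought that the methyl group would matter little, since its carbon was expected to be scarcely bonded at the saddle point. The forecaster judged that the small ring of the alkene would make its double bond reactive, which should take the barrier down again. Against this it set the price that one would expect in free energy for bringing two molecules together. On the look of the saddle point, the forecaster concluded that it would be early, since the product geometry was expected to be distant still for C4-C7.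

What has to be known before anything else? Whether the structure found is a true saddle point and what moves in it. The optimised structure has a single imaginary frequency of 385i cm-1, and of the stretching of the two forming bonds in the imaginary mode, C1-C9 makes up 98%.

How close has C1 come to C9? The geometry shows C1-C9 measuring 1.94 Å at the transition state. On this distance, the forecast of 1.95 Å for C1-C9 came out 0.01 Å too long, which counts as a hit.

And the other pair of carbons? There the calculation finds C4-C7 measuring 2.86 Å. The forecast of 2.70 Å for C4-C7 came out 0.16 Å too short.

A distance alone does not say how much bonding there is, so a measure is needed: by bond order is meant the Wiberg bond order in the IAO basis, by charge the IAO charge, at B3LYP-D3(BJ)/def2-SVP. By this measure the bond order of C4-C7 at the transition state, 0.10, is smaller than that of C1-C9, 0.39. Set against the product, C1-C9 has covered 38% of the way to its product bond order at the transition state, and C4-C7 has covered 10% of the way to its product bond order. Is there a resting point between the closing of the two bonds? In the calculation the path runs in two stages through a single transition state, with no minimum between them. What of both bonds at once? Here the two forming bonds have made 24% of their change in bond order on average at the transition state. Regarding the place of the saddle point along the path, the blind forecast that the transition state would be early holds: the transition state is early.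

Which way does charge flow between the molecules? At this geometry partner A has taken up 0.23 e of charge at the transition state. The orbital energies can be asked the same thing: the gap from the HOMO of partner B to the LUMO of partner A at B3LYP-D3(BJ)/def2-SVP, 5.0 eV, is smaller than the gap from the HOMO of partner A to the LUMO of partner B at B3LYP-D3(BJ)/def2-SVP, 6.3 eV.

Now the height, and a convention has to be fixed before it: the level is ωB97M-V/def2-TZVP//B3LYP-D3(BJ)/def2-SVP in the gas phase and the energies are given in free energy (low modes after Grimme, 1 M), unless something else is named; a barrier is counted from the separated molecules. What does it cost to bend each molecule into its shape at the saddle point? The analysis says that the electronic distortion energy of partner A at B3LYP-D3(BJ)/def2-SVP in the gas phase, 16.0 kcal/mol, is larger than that of partner B, 4.7 kcal/mol. Opposite these costs stands an electronic interaction energy of -18.7 kcal/mol between the two distorted partners at the transition state at B3LYP-D3(BJ)/def2-SVP in the gas phase. How much does the answer depend on the functional? One other choice yields a barrier in free energy (low modes after Grimme, 1 M) above the separated molecules at PBE0-D3(BJ)/def2-TZVP//B3LYP-D3(BJ)/def2-SVP in the gas phase that comes to 13.1 kcal/mol. A further one yields a barrier in free energy (low modes after Grimme, 1 M) above the separated molecules at M06-2X/def2-TZVP//B3LYP-D3(BJ)/def2-SVP in the gas phase that comes to 17.6 kcal/mol. The reference method arrives at a barrier in free energy (low modes after Grimme, 1 M) above the separated molecules at ωB97M-V/def2-TZVP//B3LYP-D3(BJ)/def2-SVP in the gas phase that comes to 18.2 kcal/mol. Against that value, the blind forecast of 16.0 kcal/mol for the barrier in free energy (low modes after Grimme, 1 M) above the separated molecules at ωB97M-V/def2-TZVP//B3LYP-D3(BJ)/def2-SVP in the gas phase came out 2.2 kcal/mol too low.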